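The hydrogen member: `[CH:8]#[N+:1][O-:6].C[C:2](C)=[CH2:3]>>C[C:2]1(C)[CH:8]=[N:1][O:6][CH2:3]1`. The 2-chlorophenyl member: `Clc1ccccc1[C:8]#[N+:1][O-:6].C[C:2](C)=[CH2:3]>>C[C:2]1(C)[C:8](c2ccccc2Cl)=[N:1][O:6][CH2:3]1`.

The pair shown is made of two reactions of a single class: from left to right as drawn, a 1,3-dipolar cycloaddition of a nitrile oxide to an alkene each time.

The hydrogen member and the 2-chlorophenyl member share one alkene on the left-hand side, with two methyl groups on C2 and a methylene end at C3. Beside it stands a nitrile oxide, the chain C8, N1, O6, drawn with a positive charge on N1 and a negative charge on O6. The right-hand side of each reaction is a single neutral molecule with a ring of five atoms, running C2, C8, N1, O6, C3. Two bonds form, C8-C2 and O6-C3, and these are the bonds that the left-hand side lacks. No bond breaks outright. C2-C3, double on the left, drops to a single bond, and C8-N1 is triple on the left and double on the right. The one group that is changed stands on C8: a hydrogen in the hydrogen member, a 2-chlorophenyl group in the 2-chlorophenyl member. On both sides of each reaction the group sits directly on an atom whose bonds change: on the end of the chain at the left, on a ring atom joined to C2 and N1 at the right. The chlorine stands on the benzene ring carbon next to the one bonded to C8.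

Two reaction energies within 1.0 kcal/mol of each other are too close to call; otherwise the more negative one is named as the lower; the reaction energies compared are electronic ones, for the gas phase; right-hand side less left-hand side, taken between the separate, relaxed molecules of the two sides: that is either member's reaction energy; structures are not part of the comparison: reactants and products are those optimised at B3LYP-D3(BJ)/def2-SVP for both levels.

At M06-2X/def2-TZVP the hydrogen member shows a reaction energy of -43.5 kcal/mol, the 2-chlorophenyl member one of -40.8 kcal/mol; the difference comes to 2.7 kcal/mol, and the lower value belongs to the hydrogen member.

The reaction energies at ωB97M-V/def2-TZVP are -46.2 kcal/mol (the hydrogen member) and -45.3 kcal/mol (the 2-chlorophenyl member): a difference of 0.9 kcal/mol, too close to call.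

The difference, the 2-chlorophenyl member's reaction energy less the hydrogen member's, is what a formal exchange would cost or give: the 2-chlorophenyl member's reaction forwards together with the hydrogen member's backwards.

As the level changes, the hydrogen member's reaction energy shifts by -2.7 kcal/mol, the 2-chlorophenyl member's by -4.5 kcal/mol; the difference between the two changes by 1.8 kcal/mol, from +2.7 kcal/mol to +0.9 kcal/mol.

From 961 reactions of this class 865 pairs were formed and counted: the median sizes are 4.3 kcal/mol for the shift of a reaction energy and 0.3 kcal/mol for the change of a difference; in eight pairs out of ten the change stays at 0.7 kcal/mol or less; for the 595 pairs that can be ranked at M06-2X/def2-TZVP, the ranking at ωB97M-V/def2-TZVP is the same in 561, reversed in none and too close to call in 34; this pair is part of that count.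

For a pair of the class that was not counted, take the difference as it stands at M06-2X/def2-TZVP and use that value at ωB97M-V/def2-TZVP: eight pairs out of ten stay within 0.7 kcal/mol; the lower member stays the lower in 561 of 595 pairs that can be ranked; for a single reaction energy the median shift is 4.3 kcal/mol, two times the difference's 0.3 kcal/mol or more; the counts compare one setting with the other and give no verdict on either level.

This pair: a change of 1.8 kcal/mol in the difference, outside the 0.7 kcal/mol that covers eight pairs in ten; at M06-2X/def2-TZVP the lower reaction energy belongs to the hydrogen member; at ωB97M-V/def2-TZVP the call is too close.

How often such an estimate holds was counted on some computed cases of the class; for further cases it may hold less often.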